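The question is what "the barrier" of the step `O=C(c1[c:6](cco1)[O-:7])/C=C/c1ccc(cc1)F.[CH2:8](C=C)[Br:4]>>C(/c1ccc(cc1)F)=C\C(=O)c1[c:6]([O:7][CH2:8]C=C)cco1.[Br-:4]` is, and which numbers can go by that name. O7 carries the negative charge of the substrate and sits on C6, a ring carbon. The neighbour of C6 in the ring bears the carbonyl group of a side chain, which runs on through a carbon-carbon double bond to the fluorinated benzene ring. In the allyl bromide, C8 is a methylene carbon that bears Br4 on one side and the vinyl group on the other. As drawn, O7-C8 forms and C8-Br4 breaks, and bromide stands on the product side as an anion. The step is a displacement of halide from an alkyl halide by an aryloxide.

Three things are open. How high is the barrier in bare electronic energy? What becomes of it in free energy? And what does it come to when the count begins at another zero?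

Barriers count from the separated molecules, as gas-phase electronic energy, except where stated. The energies and geometries are those of a neural network potential, OrbMol v2. In the calculation this step has a barrier of 3.7 kcal/mol, in electronic energy, above the separate molecules. The path started from a single starting conformer.

The next kind of energy here is free energy, with low modes treated after Grimme. That treatment places each vibration between an oscillator and a free rotor: the softer the vibration, the closer to the rotor. The barrier counted from the isolated molecules rises by 13.3 kcal/mol when free energy (Grimme's treatment of low modes, 1 atm and 298 K) replaces electronic energy. This gives the step a barrier of 17.0 kcal/mol, in free energy, above the separate molecules.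

Where else can the count begin? For two partners a second zero lies beside the isolated molecules: the two held together as one unit. From the complex of both partners the electronic barrier is 10.6 kcal/mol higher than from the separate molecules. The step then has a barrier of 14.3 kcal/mol, in electronic energy, above the two partners' complex. Its counterpart in the other kind of energy is a barrier of 15.4 kcal/mol, in free energy, above the complex of both partners. The potential was fitted to ωB97M-V/def2-TZVPD.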